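`C=C[N:9]=[N+:4]=[N-:8].c1cc([C:7]#[CH:3])co1`

A vinyl group sits on N9 at the end of the azide, a furan ring sits on C7 of the alkyne, and C3, the other alkyne carbon, carries a hydrogen: `C=C[N:9]=[N+:4]=[N-:8].c1cc([C:7]#[CH:3])co1>>C=C[n:9]1[n:4][n:8][c:7](-c2ccoc2)[cH:3]1`. Two bonds form, N9-C3 and N8-C7. The product as drawn holds a five-membered ring of three nitrogens and two carbons, with the vinyl group and the furan ring as its substituents.

As drawn, from left to right, this step is a 1,3-dipolar cycloaddition of an azide to an alkyne.

The forecaster judged neither partner to be strongly polarized. It reasoned that the two new bonds would have to form at once, with a costly distortion of the linear azide and alkyne. The forecaster thought the vinyl group would slightly damp the azide's reactivity. It thought the furan ring would help the alkyne a little and that it would be no strong activator. For the far end of the step, the forecaster reasoned that two pi bonds would be traded for two sigma bonds. It expected the new aromatic ring to add to that gain, giving a strongly negative reaction energy.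

How high is the climb, then? For a figure, here the level is ωB97M-V/def2-TZVP//B3LYP-D3(BJ)/def2-SVP in the gas phase, energies are told in electronic energy and a barrier is measured from the separated molecules, save where something else is named. The calculation finds a 20.6 kcal/mol barrier in electronic energy above the separated molecules at ωB97M-V/def2-TZVP//B3LYP-D3(BJ)/def2-SVP in the gas phase. The blind forecast of 22.0 kcal/mol for the barrier in electronic energy above the separated molecules at ωB97M-V/def2-TZVP//B3LYP-D3(BJ)/def2-SVP in the gas phase proved 1.4 kcal/mol too high, which counts as a hit.

That is one figure for this saddle point, and others stand beside it. Zero-point energy comes first, with a 21.2 kcal/mol barrier in electronic energy with zero-point energy above the separated molecules at ωB97M-V/def2-TZVP//B3LYP-D3(BJ)/def2-SVP in the gas phase. Enthalpy is next, with a 21.0 kcal/mol barrier in enthalpy above the separated molecules at ωB97M-V/def2-TZVP//B3LYP-D3(BJ)/def2-SVP in the gas phase. Free energy then brings a 31.9 kcal/mol barrier in free energy (harmonic, 1 atm) above the separated molecules at ωB97M-V/def2-TZVP//B3LYP-D3(BJ)/def2-SVP in the gas phase. The treatment of low modes brings a 33.6 kcal/mol barrier in free energy (low modes after Grimme, 1 atm) above the separated molecules at ωB97M-V/def2-TZVP//B3LYP-D3(BJ)/def2-SVP in the gas phase. The standard state of a free energy for dissolved molecules is the fixed reference concentration, or for a gas the fixed pressure, at which each molecule is counted. Moving to the molar standard state gives a 30.1 kcal/mol barrier in free energy (harmonic, 1 M) above the separated molecules at ωB97M-V/def2-TZVP//B3LYP-D3(BJ)/def2-SVP in the gas phase. With the low modes treated, that state gives a 31.7 kcal/mol barrier in free energy (low modes after Grimme, 1 M) above the separated molecules at ωB97M-V/def2-TZVP//B3LYP-D3(BJ)/def2-SVP in the gas phase.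

The same geometries can be read at other levels. One set of structures, the saddle point and the minima on both sides as optimised at B3LYP-D3(BJ)/def2-SVP, gives a barrier in electronic energy above the separated molecules in the gas phase of 14.2 kcal/mol at B3LYP-D3(BJ)/def2-SVP, 13.3 kcal/mol at B3LYP-D3(BJ)/6-31G(d), 23.1 kcal/mol at M06-2X/def2-TZVP and 20.6 kcal/mol at ωB97M-V/def2-TZVP. Set against the level of the geometry itself, going from B3LYP-D3(BJ)/def2-SVP to B3LYP-D3(BJ)/6-31G(d)//B3LYP-D3(BJ)/def2-SVP, in electronic energy in the gas phase, moves the barrier, counted from the separated molecules, by 0.9 kcal/mol: the two values count as about the same. In the same comparison, going from B3LYP-D3(BJ)/def2-SVP to M06-2X/def2-TZVP//B3LYP-D3(BJ)/def2-SVP, in electronic energy in the gas phase, raises the barrier, counted from the separated molecules, by 8.9 kcal/mol.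

Solvent comes last. Going from the gas phase to a conductor-like polarizable continuum model of toluene at B3LYP-D3(BJ)/def2-SVP, in electronic energy, raises the barrier, counted from the separated molecules, by 1.1 kcal/mol, while going from the gas phase to the SMD (solvation model based on density) continuum model of toluene at B3LYP-D3(BJ)/def2-SVP, in electronic energy, moves the barrier, counted from the separated molecules, by 0.3 kcal/mol: the two values count as about the same. Going from the gas phase to a conductor-like polarizable continuum model of acetonitrile at B3LYP-D3(BJ)/def2-SVP, in electronic energy, raises the barrier, counted from the separated molecules, by 1.8 kcal/mol, while going from the gas phase to the SMD (solvation model based on density) continuum model of acetonitrile at B3LYP-D3(BJ)/def2-SVP, in electronic energy, moves the barrier, counted from the separated molecules, by 0.5 kcal/mol: the two values count as about the same.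

That leaves where the step leads. The step ends on a reaction energy of -66.9 kcal/mol in electronic energy between the minima at the two ends of the path at B3LYP-D3(BJ)/def2-SVP in the gas phase. It also shows a reaction energy of -68.8 kcal/mol in electronic energy between the minima at the two ends of the path at ωB97M-V/def2-TZVP//B3LYP-D3(BJ)/def2-SVP in the gas phase. The separate molecules show a reaction energy of -72.3 kcal/mol in electronic energy between the separate, relaxed molecules of the two sides at ωB97M-V/def2-TZVP//B3LYP-D3(BJ)/def2-SVP in the gas phase. For that last figure, the blind forecast of -62.0 kcal/mol for the reaction energy in electronic energy between the separate, relaxed molecules of the two sides at ωB97M-V/def2-TZVP//B3LYP-D3(BJ)/def2-SVP in the gas phase proved 10.3 kcal/mol too high.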